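`COc1ccc([C:2]2=[CH:9][C:8](=O)[C@@H:6]2OC)cc1`

The C8-C6 bond breaks, C8-C9 rises to a double bond, C2-C6 rises to a double bond and C9-C2 drops to a single bond, all in the same step. No bond forms between atoms that are unconnected in the reactant, and no atom enters or leaves: one molecule reorganises, as written in `COc1ccc([C:2]2=[CH:9][C:8](=O)[C@@H:6]2OC)cc1>>COc1ccc(/[C:2]([CH:9]=[C:8]=O)=[CH:6]\OC)cc1`.

The reactant is `COc1ccc([C:2]2=[CH:9][C:8](=O)[C@@H:6]2OC)cc1`. Its ring is made of four carbon atoms and holds one carbon-carbon double bond and one ketone group. Around that ring the atoms run C2, C9, C8, C6 and back to C2. C2 is one end of the ring double bond; it carries no hydrogen and bears a phenyl ring with a methoxy group in the para position. C9, the other end of the ring double bond, carries one hydrogen and no further group. C8 is the carbonyl carbon, doubly bonded to its oxygen. C6 is the saturated ring carbon: it carries one hydrogen and a methoxy group, and it is a stereogenic centre as drawn.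

The product is `CO/[CH:6]=[C:2](/[CH:9]=[C:8]=O)c1ccc(OC)cc1`, an open chain in which the phenyl ring is the only ring left. C2 is the branch point of this chain and still holds the methoxy-substituted phenyl ring. C6 is now an alkene carbon at one end, with its hydrogen and its methoxy group, and its double bond to C2 is drawn with a defined geometry. C9 keeps its hydrogen and links C2 to C8. C8 stands at the other end of the chain with double bonds on both sides, to C9 and to its oxygen, in a cumulated unit. No bond of the phenyl ring or of either methoxy group changes.

As drawn, this reaction is an electrocyclic ring opening of a cyclobutenone to a vinylketene; a card of that class is counted over 45 such reactions that we have computed ourselves, each with a path that joins its two ends; all of them are computed here along the path that forms the new stereogenic double bond in the (Z) form, start from a cyclobutenone with a group at position 4, and have an aryl or hetaryl group as their varied group; this reaction, of which the same holds, is not among them. A barrier counts from the minimum at the reactant end of the path; all energies are electronic, at ωB97M-V/def2-TZVP//B3LYP-D3(BJ)/def2-SVP in the gas phase. On the card the middle eight tenths of the barriers run from 21.7 kcal/mol to 32.7 kcal/mol, around a median of 26.0 kcal/mol: that median is the estimate for this reaction. As an estimate for a member left out, the median of the others has a mean absolute error of 3.2 kcal/mol; for 42% of the members it lies within two kcal/mol. For this reaction the calculation gives a barrier of 25.9 kcal/mol. Against the card's middle eight tenths this barrier lies inside the span. At 0.1 kcal/mol too high, the estimate's miss is smaller than the card's mean error of 3.2 kcal/mol. At the saddle point, C8-C6: between 2.09 Å and 2.17 Å in eight of ten of the card's reactions, 2.13 Å in their median, which is the estimate, 2.10 Å in the calculation, 0.03 Å apart. Judged by how far the bond changes have come, the transition state is central.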